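`C[C:8](C)=[N+:6]=[N-:9].C[C:1](C=O)=[CH2:4]`

What does one group on C1 do to the barrier and to the two new bonds of this ring closure? We put the formyl member on the board: `C[C:8](C)=[N+:6]=[N-:9].C[C:1](C=O)=[CH2:4]>>C[C:8]1(C)[N:6]=[N:9][CH2:4][C@@:1]1(C)C=O`. C8 carries two methyl groups and bonds to C1, while the terminal nitrogen N9 bonds to the methylene end, C4. A five-membered ring closes, C1-C4 drops to a single bond, and C8-N6 drops to a single bond.

Now we look at the two alkene partners. The formyl member starts from `[CH2:4]=[C:1](C)C=O`, the methyl member from `[CH2:4]=[C:1](C)C`, and both meet the same partner, `CC(C)=[N+]=[N-]`. Each alkene has a methyl group on C1, and the second group on C1 is what we change: a formyl group in one member, a methyl group in the other. The change therefore sits directly on an atom that gains a bond.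

That leaves us with three questions. How high is each barrier? Does the change touch C8-C1, the bond at the substituted atom, or N9-C4, the bond at the other end of the alkene? And how evenly do the two bonds form in each member?

We begin with the energies, and barriers are counted from the separated molecules; unless something else is named they are given in electronic energy, in the gas phase, at ωB97M-V/def2-TZVP//B3LYP-D3(BJ)/def2-SVP. In the calculation, from the methyl member to the formyl member the barrier in electronic energy above the separated molecules at ωB97M-V/def2-TZVP//B3LYP-D3(BJ)/def2-SVP in the gas phase goes down by 8.1 kcal/mol, from 18.0 kcal/mol to 9.9 kcal/mol.

Let us draw the two saddle points side by side. In each, the reacting atoms form a ring of five atoms, and the formyl member's is s-trans. To follow the bonds we need a measure, and bond orders are Wiberg bond orders in the IAO basis, at B3LYP-D3(BJ)/def2-SVP. Along the path, the transition state is early in both members.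

We start at C1, where the change was made, and with the overall progress of the two new bonds. Here the two members are about the same in the mean share of their change in bond order that the two forming bonds have made and the share of its change in bond order that C8-C1 has made, all at the transition state.

Our attention moves to the methylene end. How far has N9-C4 come? The computed structures answer that the share of its change in bond order that N9-C4 has made at the transition state of the methyl member, 35%, is smaller than that at the transition state of the formyl member, 44%.

How do the two new bonds stand within the methyl member? There, at the transition state of the methyl member, N9-C4 and C8-C1 are about equally far along. Across the pair, the synchronicity at the transition state of the methyl member, 0.99, is larger than that at the transition state of the formyl member, 0.81.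

Where does each step end? For the two ring products, the reaction energy in electronic energy between the separate, relaxed molecules of the two sides at ωB97M-V/def2-TZVP//B3LYP-D3(BJ)/def2-SVP in the gas phase for the methyl member, -39.2 kcal/mol, is lower than that for the formyl member, -36.7 kcal/mol.

Back at the barriers, the barrier in electronic energy above the separated molecules at B3LYP-D3(BJ)/def2-SVP in the gas phase for the formyl member, 6.3 kcal/mol, is lower than that for the methyl member, 14.4 kcal/mol.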